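Both reactants are read off the drawings in the same way. In `[H]/N=[C:7](/C)[O:4][CH2:1]O` and in `[H]/N=[C:7](/C)[O:4][CH2:1]C` the carbon C7 carries an imine nitrogen, a methyl group and the oxygen O4, and O4 is bonded to C1, which bears the hydrogen H1. Between reactant and products C7-H1 forms, C1-H1 breaks and C7-O4 breaks, while C1-O4 rises to a double bond. The reacting atoms C1, O4, C7 and H1 form a ring of four atoms at the transition state. The products are an imine, `[H]/N=C/C`, common to both members, and a carbonyl compound, `[O:4]=[CH:1]O` or `C[CH:1]=[O:4]`. The one change sits directly on C1, an atom that gives up H1: a hydroxy group in one member, a methyl group in the other.

From the structures the forecaster reasoned that H1 would leave C1 with hydridic character, and that C1 would take on positive charge as it turned into a carbonyl carbon. A lone pair of the hydroxy oxygen was expected to support such a centre better than a methyl group could. The forecaster argued that two oxygen atoms on one carbon should weaken the bond from C1 to H1 in the reactant. It reasoned further that the acid carbonyl of the hydroxy member should be the more stabilised product, and that the transition state would inherit part of this. The forecaster expected the hydroxy member to have the lower barrier, by a moderate margin.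

A convention for the energies comes first: unless something else is named, an energy here is an electronic energy at B3LYP-D3/TZVP in the gas phase, and a barrier is counted from the reactant as the data set optimised it on its own. The energies are the RGD1 data set's own, at B3LYP-D3/TZVP; the set assigned each saddle point to its reaction with a trained classifier and reports no path followed from any of them at a DFT level; bond orders and charges are ours, at B3LYP-D3(BJ)/def2-SVP on the data set's geometries. On which member has which barrier: the blind forecast that the hydroxy member would have the lower barrier holds: the barrier in electronic energy at B3LYP-D3/TZVP in the gas phase (above the reactant as the data set optimised it on its own) for the hydroxy member, 74.4 kcal/mol, is lower than that for the methyl member, 79.2 kcal/mol. For the size of the difference, the blind forecast of 4.0 kcal/mol for the gap by which the hydroxy member would lie below the other, both barriers taken in electronic energy at B3LYP-D3/TZVP in the gas phase (above the reactant as the data set optimised it on its own), came out 0.8 kcal/mol too small, which counts as a hit. Set side by side in the calculation, the barrier in electronic energy at B3LYP-D3/TZVP in the gas phase (above the reactant as the data set optimised it on its own) of the hydroxy member lies 4.8 kcal/mol below that of the methyl member.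

Next comes the picture at each saddle point, for which bond orders are Wiberg bond orders in the IAO basis and charges are IAO charges, at B3LYP-D3(BJ)/def2-SVP on the data set's geometries. The bond to ask about beside the hydrogen shift is C7-O4. In the hydroxy member, C7-O4 is further along than C1-H1 at the transition state of the hydroxy member, and at the transition state of the hydroxy member, C7-O4 is further along than C7-H1. The methyl member is described in its own terms: at the transition state of the methyl member, C1-H1 is less advanced than C7-O4, and at the transition state of the methyl member, C7-H1 is less advanced than C7-O4. On the position of the saddle points, the transition state is central in both members. Several further quantities can be taken at once: the two members are about the same in the mean share of their change in bond order that the three forming and breaking bonds have made, the charge on H1, the charge on O4, the charge on C7 and the synchronicity, all at the transition state. The atom that bears the varied group is C1, and there the charge on C1 at the transition state of the methyl member, 0.15 e, is more negative than that at the transition state of the hydroxy member, 0.30 e. On the product side, the reaction energy in electronic energy at B3LYP-D3/TZVP in the gas phase (between the molecules of the two sides, each as the data set optimised it on its own) for the methyl member, 16.5 kcal/mol, is higher than that for the hydroxy member, 11.2 kcal/mol.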